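Look at the reactant, `C/[N:3]=[C:6](\C)[O:7][c:2]1cccc(OC)c1`, and begin with what sits on the reacting atoms. C2 is a carbon of a benzene ring, and you find O7 attached to it. The same ring carries a methoxy group, which stands meta to C2. O7 is also bonded to C6, and C6 carries a methyl group and a double bond to N3. N3 has a methyl group of its own. Now look at the product, `COc1ccc[c:2]([N:3](C)[C:6](C)=[O:7])c1`. There C2 carries N3, and N3 has three neighbours: the ring carbon C2, its methyl group and C6. C6 keeps its methyl group and is now a carbonyl carbon, with O7 as the carbonyl oxygen. No atom enters or leaves, so reactant and product are isomers.

What has to change, then? C2-N3 forms and C2-O7 breaks. O7-C6 rises to a double bond and C6-N3 drops to a single bond.

As drawn, from left to right, this step is a Chapman rearrangement.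

What should you expect from the structures alone? Here is what a forecaster would say with no numbers at hand. The forecaster pictured a tight arrangement of C2, O7, C6 and N3 at the transition state. It reasoned that the nitrogen lone pair would attack C2 and push negative charge into the ring, as in an addition to an electron-poor arene. The forecaster reasoned that a methoxy group in the meta position would give only marginal help to a ring taking up that charge. It thought the methyl group on N3 would leave the nitrogen a good nucleophile. The forecaster still judged that the ring would be a poor acceptor, and it expected the tight geometry to add a large penalty. It concluded that both of these would push the barrier up.

What about the sequence of events? The forecaster reasoned that the nitrogen would have to bond to C2 before the ring carbon could release O7, so C2-N3 should change ahead of C2-O7. It judged that both changes would pass over one saddle, and it expected a path of a single stage. The forecaster argued that the need to bring the nitrogen close to C2 would make the transition state central.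

Now for the calculation, followed from the reactant end of the path. Two things deserve your attention on the way: where the saddle lies, and what the two contacts of C2 look like as you go. The level is B3LYP-D3(BJ)/def2-SVP in the gas phase and the energies are given in electronic energy, unless something else is named; a barrier is counted from the minimum at the reactant end of the path. Bond orders are Wiberg bond orders in the IAO basis.

How many stages does the path have? The blind forecast that the path would run in one stage holds: the path has a single stage.

Keep your eye on the two contacts of C2: 4% into the stretch of the path in which the bonds change, the electronic energy at B3LYP-D3(BJ)/def2-SVP in the gas phase stands at 16.9 kcal/mol above the minimum at the reactant end of the path; C2-N3 is 2.26 Å long (bond order 0.05), C2-O7 is 1.42 Å long (0.93).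

Where does the transition state lie? The transition state comes at 46% of the stretch of the path in which the bonds change. As for its position in terms of the bonds, the blind forecast that the transition state would be central holds: judged by how far the bond changes have come, the transition state is central.

How high is the saddle? The calculation gives a 41.4 kcal/mol barrier in electronic energy above the minimum at the reactant end of the path at B3LYP-D3(BJ)/def2-SVP in the gas phase. Right beside it stands a 39.6 kcal/mol barrier in electronic energy above the minimum at the reactant end of the path at ωB97M-V/def2-TZVP//B3LYP-D3(BJ)/def2-SVP in the gas phase. The blind forecast of 41.0 kcal/mol for the barrier in electronic energy above the minimum at the reactant end of the path at B3LYP-D3(BJ)/def2-SVP in the gas phase lies 0.4 kcal/mol under the calculated value and counts as a hit.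

Do the two changes at C2 come in a sequence? C2-N3 is half changed at 47% of the stretch of the path in which the bonds change. C2-O7 is half changed at 50% of that stretch. The blind forecast that C2-N3 would change before C2-O7 along the path stays open: the calculation does not settle it.

Go on along the path and check C2 again: 77% into the stretch of the path in which the bonds change, the electronic energy at B3LYP-D3(BJ)/def2-SVP in the gas phase stands at 17.9 kcal/mol above the minimum at the reactant end of the path; C2-N3 is 1.57 Å long (bond order 0.88), C2-O7 is 2.06 Å long (0.13).

At 77% of that stretch the path is not yet at its end: the energy there lies 37.0 kcal/mol above the minimum at the product end of the path. The whole path has a reaction energy of -19.1 kcal/mol in electronic energy between the minima at the two ends of the path at B3LYP-D3(BJ)/def2-SVP in the gas phase.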